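`c1ccc(-c2cn[c:6]([N:8]=[N+:7]=[N-:3])[n:1]c2)nc1`

One bond has to be made, N1-N3, and none of the drawn bonds has to be broken. In the same step C6-N8 gains double-bond character. The whole change, with its labels, is `c1ccc(-c2cn[c:6]([N:8]=[N+:7]=[N-:3])[n:1]c2)nc1>>c1ccc(-c2cn[c:6]3[n:8][n:7][n:3][n:1]3c2)nc1`.

The starting material is `[N-:3]=[N+:7]=[N:8][c:6]1ncc(-c2ccccn2)c[n:1]1`, a pyrimidine that carries two groups. On C6, the carbon between the two ring nitrogens, sits an azide, a chain of three nitrogens: N8 is bonded to C6, N7 is the middle atom with the formal plus charge, and N3 is the end atom with the formal minus charge. N1 is one of the two ring nitrogens beside C6, and it is the one that ends up bonded to N3. The other ring nitrogen carries no label and has no bond on the list of changes. The second ring neighbour of N1 is a carbon with a hydrogen on it. Next along the ring comes the carbon opposite C6, and this one bears a pyridine ring, joined by a single carbon-carbon bond through the pyridine carbon next to the pyridine nitrogen.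

The product is `c1ccc(-c2cn[c:6]3[n:8][n:7][n:3][n:1]3c2)nc1`, an isomer of the starting material: the same atoms, with no hydrogen moved. It has a five-membered ring of four nitrogens and one carbon, fused to the old six-membered ring. Going round the new ring one meets C6, N8, N7, N3 and N1, then C6 again. C6 and N1 are the atoms shared by the two rings. The plus and minus charges of the azide are gone from the drawing. The pyridine ring stays on the same carbon, and the unlabelled ring nitrogen stays beside C6.

38 reactions that we have computed ourselves make up a card of this reaction's class: each, as drawn, an azide-tetrazole ring closure, each with a path that joins its two ends; all of them start from a 2-azidopyrimidine with a group at position 5. At ωB97M-V/def2-TZVP//B3LYP-D3(BJ)/def2-SVP in the gas phase, all energies are electronic; a barrier counts from the minimum at the reactant end of the path. The card's barriers have a median of 24.2 kcal/mol; eight of ten lie between 23.9 kcal/mol and 24.5 kcal/mol. As an estimate for a member left out, the median of the others has a mean absolute error of 0.2 kcal/mol; for 100% of the members it lies within two kcal/mol. This reaction's own estimate, made without it, is 24.2 kcal/mol. Its calculated barrier is 23.6 kcal/mol. This barrier lies under the lower end of the span in which eight of ten of the card's barriers lie. At 0.6 kcal/mol too high, the estimate's miss is larger than the card's mean error of 0.2 kcal/mol. At the saddle point, N1-N3: between 1.93 Å and 1.94 Å in eight of ten of the card's reactions, 1.93 Å by the card's estimate, 1.95 Å in the calculation. By how far its bonds have changed, this is an early transition state.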